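Start with what sits around the reacting atoms in `CC[C:4]#[N+:5][CH2-:9].C/[N:1]=[CH:8]/CC(F)(F)F>>CC[C:4]1=[N:5][CH2:9][N:1](C)[C@@H:8]1CC(F)(F)F`. On the left, C4 carries an ethyl group and is triple-bonded to N5, which holds the positive charge. N5 also carries the methylene end C9, which holds the negative charge. In the imine, N1 carries a methyl group, while C8 carries one hydrogen and a trifluoroethyl group. Two new bonds are drawn, C4-C8 and C9-N1. The C8-N1 double bond drops to a single bond, and the C4-N5 triple bond drops to a double bond. The product ring holds five atoms: C4, N5, C9, N1 and C8.

As drawn, from left to right, this step is a 1,3-dipolar cycloaddition of a nitrile ylide to an imine.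

As a synthetic chemist, I want to know what stands behind a barrier quoted for this step. The saddle point and the minima on both sides were optimised at B3LYP-D3(BJ)/def2-SVP, and each other level here is a single point on those structures. How high is the barrier at the level of the geometry? What does it come to at the others, and what happens to the reaction energy?

Energies are given in electronic energy at B3LYP-D3(BJ)/def2-SVP in the gas phase, unless something else is named, and a barrier is counted from the separated molecules. For this step the calculation gives a barrier of 2.5 kcal/mol in electronic energy above the separated molecules at B3LYP-D3(BJ)/def2-SVP in the gas phase. The change from left to right comes with a -63.1 kcal/mol reaction energy in electronic energy between the separate, relaxed molecules of the two sides at B3LYP-D3(BJ)/def2-SVP in the gas phase.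

Take the basis set next. Set against B3LYP-D3(BJ)/def2-SVP, B3LYP-D3(BJ)/6-31G(d)//B3LYP-D3(BJ)/def2-SVP lowers the barrier, counted from the separated molecules, by 1.4 kcal/mol, both in electronic energy in the gas phase. Left to right, the same structures show a -64.5 kcal/mol reaction energy in electronic energy between the separate, relaxed molecules of the two sides at B3LYP-D3(BJ)/6-31G(d)//B3LYP-D3(BJ)/def2-SVP in the gas phase. For the saddle point, this single point yields a barrier of 1.1 kcal/mol in electronic energy above the separated molecules at B3LYP-D3(BJ)/6-31G(d)//B3LYP-D3(BJ)/def2-SVP in the gas phase and a barrier of 8.7 kcal/mol in electronic energy above the complex of the two partners at B3LYP-D3(BJ)/6-31G(d)//B3LYP-D3(BJ)/def2-SVP in the gas phase. Keep basis-set superposition in mind: with a double-zeta basis, partners that sit close use each other's basis functions, so the complex and the saddle point both come out a few kcal/mol too low relative to the separated molecules.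

Two levels remain, each with its own functional on one shared basis set. What do they make of these same structures?

One of them puts the step at a barrier of 5.5 kcal/mol in electronic energy above the separated molecules at M06-2X/def2-TZVP//B3LYP-D3(BJ)/def2-SVP in the gas phase. Its figure for the whole change is a -64.9 kcal/mol reaction energy in electronic energy between the separate, relaxed molecules of the two sides at M06-2X/def2-TZVP//B3LYP-D3(BJ)/def2-SVP in the gas phase. Set against B3LYP-D3(BJ)/def2-SVP, M06-2X/def2-TZVP//B3LYP-D3(BJ)/def2-SVP raises the barrier, counted from the separated molecules, by 3.0 kcal/mol, both in electronic energy in the gas phase.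

The remaining single point yields a barrier of 4.8 kcal/mol in electronic energy above the separated molecules at ωB97M-V/def2-TZVP//B3LYP-D3(BJ)/def2-SVP in the gas phase. The two sides of the reaction are separated by a -67.8 kcal/mol reaction energy in electronic energy between the separate, relaxed molecules of the two sides at ωB97M-V/def2-TZVP//B3LYP-D3(BJ)/def2-SVP in the gas phase. Set against B3LYP-D3(BJ)/def2-SVP, ωB97M-V/def2-TZVP//B3LYP-D3(BJ)/def2-SVP raises the barrier, counted from the separated molecules, by 2.3 kcal/mol, both in electronic energy in the gas phase.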